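A: `N[C:9](O)=[N+:5]=[CH-:1].C[CH2:4]C>>C[CH:4](C)/[CH:1]=[N:5]\[CH:9](N)O` is the first reaction, and `C[CH:13]=[O:7].CC(N)[C:2]1=N[CH2:11]1>>CC(N)[C:2]1=N[CH2:11][CH:13](C)[O:7]1` is the second reaction.

B: Propane meeting a charged carbon-nitrogen chain, an aldehyde meeting a three-membered ring: which of these two has the higher barrier in electronic energy, which in free energy, and what happens to the gap between them from the one kind of energy to the other?

A: Let us read the drawings.

B: Begin with the chain. Tell me what C9 carries.

A: C9 carries an amino group and a hydroxyl group, and it is double-bonded to N5. N5 bears the formal positive charge and is double-bonded to C1 on its other side. C1 holds one hydrogen and the formal negative charge. So C9, N5 and C1 stand in a row, joined by two double bonds.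

B: Now propane, and the hydrogen H4 on C4.

A: C4 is the middle carbon of propane, with a methyl group on each side, and H4 is one of its hydrogens. C4-H4 breaks. C4-C1 forms and joins propane to the chain. C9-H4 forms in the same step. C9-N5 drops to a single bond.

B: Read me the product around N5.

A: N5 stands between C1 and C9, double-bonded to C1 and single-bonded to C9. C1 now carries the isopropyl group built on C4 and keeps its own hydrogen. C9 has four single bonds: to the amino group, the hydroxyl group, N5 and the former H4. Both formal charges are gone in the product.

B: List where the hydrogens sit at the start.

A: They sit on the methyl groups and C4 of propane, on C1, on the nitrogen of the amino group and on the oxygen of the hydroxyl group.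

B: Turn to the ring, with C2 and C11.

A: The ring has three members: C2, C11 and a nitrogen. C2 is double-bonded to that nitrogen and carries a side chain, a carbon with an amino group and a methyl group. C11 is the ring's methylene carbon, singly bonded to the nitrogen and to C2. The aldehyde supplies C13, which holds a methyl group and one hydrogen, and O7, double-bonded to C13.

B: Now the bonds at C13 and O7.

A: C11-C2 breaks, and the three-membered ring opens. C13-C11 forms and C2-O7 forms. C13-O7 drops to a single bond. The product has a five-membered ring of C2, the nitrogen, C11, C13 and O7. O7 stands between C2 and C13, and C2 keeps its double bond to the nitrogen and its side chain.

B: Put the two drawings side by side.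

A: Each product holds a new carbon-carbon bond and, elsewhere, a carbon-nitrogen double bond. Each drawing also shows a double bond turning into a single one, at a carbon-nitrogen bond in the propane reaction and at the carbon-oxygen bond in the aldehyde reaction. The bond that breaks is a carbon-hydrogen bond in the propane reaction and a carbon-carbon bond of a ring in the aldehyde reaction. A ring stands on both sides of the aldehyde reaction, and the propane reaction has an open chain on both sides. For this pair, in the first reaction a hydrogen is among the atoms whose bonds form or break, in the second reaction none is; both start from two molecules and end as one; the two are paired because their electronic barriers lie within 5.0 kcal/mol, their heavy atoms within three, they share no molecule and are not of one class.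

B: Keep H4 on C4 in view.

A: All barriers here stand at ωB97M-V/def2-TZVP on geometries from B3LYP-D3(BJ)/def2-SVP in the gas phase; each barrier is counted from the separated molecules. A frequency calculation at B3LYP-D3(BJ)/def2-SVP gives the zero-point and thermal terms; the temperature is 298.15 K. The first reaction's barrier in kcal/mol: electronic energy 42.6; with zero-point energy 41.2; enthalpy 40.7; free energy (harmonic, 1 atm) 52.4; free energy (low modes after Grimme, 1 M) 51.2. The barrier of the second reaction, kind by kind, in kcal/mol: 47.6 (electronic energy), 48.6 (with zero-point energy), 47.7 (enthalpy), 61.5 (free energy, harmonic, 1 atm), 59.8 (free energy, low modes after Grimme, 1 M). At 298.15 K a move of the standard state from 1 atm to 1 M takes 1.9 kcal/mol (RT ln 24.46) off both free-energy barriers: two molecules become one saddle point in each reaction. Apart from the standard state, the last step moves the first reaction's barrier by +0.7 and the second's by +0.2 kcal/mol: the low modes' treatment after Grimme. In electronic energy the second reaction's barrier is the higher by 5.0 kcal/mol, in free energy (low modes after Grimme, 1 M) by 8.6 kcal/mol: the gap has grown by 3.6 kcal/mol. Zero-point energy gives -2.4, the step to enthalpy +0.4, the step to free energy -2.1 and the last step +0.5 kcal/mol to the first reaction's barrier less the second's; a plus raises the first reaction's barrier against the second's. The largest of the four parts is that of zero-point energy; in 57 of every 100 pairs of this kind (a hydrogen at the changing bonds in one reaction alone; both from two molecules to one) chosen as this one is, computed alike, in which one step leads at all, the same step leads. Zero-point energy shifts the first reaction's barrier by -1.4 and the second reaction's by +1.0 kcal/mol; the lower of the two steps is the first reaction's.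

B: C4-H4 sits on the middle carbon of propane, the one carbon that ends bonded to C1.

A: As drawn, the first reaction starts with twelve bonds to hydrogen, the second with twelve. Above 2,500 cm-1 the first reaction has twelve modes in the two separate molecules and eleven at the saddle point, the second twelve and twelve; in both the first count equals the number of bonds to hydrogen atoms; the first reaction has one such mode fewer at its saddle point and one bond to hydrogen that breaks, C4-H4; the second reaction has none fewer and none that breaks. The first reaction's zero-point step has -4.2 from the modes above 2,500 cm-1 and +2.8 kcal/mol from all other modes together, the second's +0.2 and +0.8 kcal/mol: the part of the modes above 2,500 cm-1 is the lower in the first reaction. In this pair, as in 67 of 100 of its kind, the lower zero-point step is that of the reaction with a hydrogen among the atoms whose bonds form or break; here every pair of the kind is counted, whichever step leads, and only the two zero-point steps are compared. The modes above 2,500 cm-1 are the stretches of the bonds to hydrogen; in the first reaction the hydrogen whose bond breaks has no such stretch at the saddle point, and that stretch's zero-point energy comes off the barrier; of the gap of 4.4 kcal/mol that the modes above 2,500 cm-1 put between the two zero-point steps, all other modes together close 2.0 kcal/mol again.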